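On seeing `CC(C)CC[S:2]C.C[C:9](=[O:7])[O:3][OH:4]>>CC(C)CC[S@@:2](C)=[O:4].C[C:9]([OH:7])=[O:3]`, the forecaster thought of S2 attacking the peroxide oxygen O4. As drawn, from left to right, this step is an oxidation of a sulfide or thiophene at sulfur by a peracid. Partner A is `C[S:2]CCC(C)C`, which bears S2, and partner B is `C[C:9](=[O:7])[O:3][OH:4]`, which bears O3, O4, H4, O7 and C9.

The drawing gives the rest. S2 carries a methyl group and a branched five-carbon chain. In partner B, C9 carries a methyl group, a double bond to O7 and a single bond to O3; O3 is joined to O4, and O4 carries H4. On the product side O4 stands on S2, the former H4 stands on O7, and C9 keeps its methyl group. Sulfur goes from two neighbours as drawn to three, and the second product is acetic acid. Two bonds form, S2-O4 and H4-O7, and two break, O4-H4 and O4-O3. O3-C9 rises to a double bond and C9-O7 drops to a single bond. The methyl group on C9 and the chain on S2 take no part in these drawn changes.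

The forecaster reasoned that the two alkyl groups give S2 a nucleophilic lone pair. It reasoned that the peroxide bond is weak and that the sulfoxide bond being formed is strong. The forecaster concluded that the step should be strongly exothermic, and that its transition state should lie early. The forecaster pictured O4-O3 as only partly stretched at that point, and it pictured the proton as still essentially bonded to O4. It expected only a slight elongation of O4-H4. The forecaster argued that the climb from the pre-complex should stay easy because the nucleophile is good and the leaving oxygen is well stabilised by the incipient acid. The forecaster inferred from this picture one value for O4-O3, one for O4-H4 and one for the barrier.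

The calculation starts with the frontier orbitals of the two partners. It places the HOMO of partner A at -5.8 eV at B3LYP-D3(BJ)/def2-SVP and the LUMO of partner B at -0.4 eV at B3LYP-D3(BJ)/def2-SVP. The other pairing has the HOMO of partner B at -7.8 eV at B3LYP-D3(BJ)/def2-SVP and the LUMO of partner A at 1.2 eV at B3LYP-D3(BJ)/def2-SVP. The gap from the HOMO of partner B to the LUMO of partner A at B3LYP-D3(BJ)/def2-SVP, 9.0 eV, is larger than the gap from the HOMO of partner A to the LUMO of partner B at B3LYP-D3(BJ)/def2-SVP, 5.4 eV. The path runs in one stage, and its saddle point carries a single imaginary frequency of 316i cm-1.

How high is that saddle point? Barriers are counted from the complex of the two partners; unless something else is named they are given in electronic energy, in the gas phase, at ωB97M-V/def2-TZVP//B3LYP-D3(BJ)/def2-SVP. With the saddle point and the minima on both sides kept as optimised at B3LYP-D3(BJ)/def2-SVP, the barrier in electronic energy above the complex of the two partners in the gas phase comes to 12.1 kcal/mol at B3LYP-D3(BJ)/def2-SVP, 11.2 kcal/mol at B3LYP-D3(BJ)/6-31G(d), 23.4 kcal/mol at M06-2X/def2-TZVP, 15.5 kcal/mol at PBE0-D3(BJ)/def2-SVP and 20.5 kcal/mol at ωB97M-V/def2-TZVP. The blind forecast of 11.0 kcal/mol for the barrier in electronic energy above the complex of the two partners at ωB97M-V/def2-TZVP//B3LYP-D3(BJ)/def2-SVP in the gas phase lies 9.5 kcal/mol under the calculated value. Across the whole step the calculation has a -53.8 kcal/mol reaction energy in electronic energy between the minima at the two ends of the path at ωB97M-V/def2-TZVP//B3LYP-D3(BJ)/def2-SVP in the gas phase.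

Now the geometry, bond by bond. The peroxide link has an O4-O3 distance of 1.43 Å at the reactant end of the path. The optimised structure then has an O4-O3 distance of 1.83 Å at the transition state. The forecast of 1.86 Å for O4-O3 is 0.03 Å longer than the calculated value and counts as a hit. The bond that carries the proton offers an O4-H4 distance of 0.99 Å at the reactant end of the path, and next comes an O4-H4 distance of 1.00 Å at the transition state. The forecast of 1.02 Å for O4-H4 is 0.02 Å longer than the calculated value and counts as a hit. For the proton, H4-O7 at the transition state, 1.68 Å, is longer than O4-H4, 1.00 Å. The sulfur-oxygen contact shows an S2-O4 distance of 2.16 Å at the transition state, and the path ends with an S2-O4 distance of 1.53 Å at the product end of the path. For the proton's new bond the same end has an H4-O7 distance of 1.01 Å.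

The imaginary mode tells which atoms move at the saddle point. Of the stretching of the four forming and breaking bonds in the imaginary mode, S2-O4 makes up 50%; of the stretching of the four forming and breaking bonds in the imaginary mode, O4-O3 makes up 46%.

For the bonding in the same structure, charges are IAO charges and bond orders are Wiberg bond orders in the IAO basis, at B3LYP-D3(BJ)/def2-SVP. The forming bonds show an S2-O4 bond order of 0.44 at the transition state and an H4-O7 bond order of 0.13. The breaking ones keep an O4-H4 bond order of 0.73 and an O4-O3 bond order of 0.50. Between the partners, partner A has given up 0.44 e of charge at the transition state.

As for the sequence, along the path S2-O4 changes before O4-H4, and along the path O4-O3 changes before O4-H4. Along the path H4-O7 and O4-H4 change together.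

How far has each bond come? S2-O4 has made 38% of its change in bond order at the transition state, and O4-O3 has made 48% of its change in bond order. H4-O7 has made 13% of its change in bond order, and O4-H4 has made 4% of its change in bond order. The four forming and breaking bonds have made 26% of their change in bond order on average. The blind forecast that the transition state would be early holds: the transition state is early.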